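What could the forecaster see, and what was hidden from it? It saw the drawn reactant `C=[C:3](/[N:5]=[CH:6]/C)[CH:8]=O` and the drawn product `C=[C:3]1[N:5]([CH:8]=O)[CH:6]1C`, the bonds that change, and nothing that a calculation gives: no length, no bond order, no energy.

What do the drawings alone say? In the reactant C3 carries a methylene group, the formyl carbon C8 and the nitrogen N5, and N5 is double-bonded to C6, which carries a methyl group. In the product C3, N5 and C6 make a ring of three atoms, and the formyl group sits on N5. Between the two drawings C3-C6 forms, C8-N5 forms, C3-C8 breaks, and C6-N5 drops to a single bond. Nothing is added and nothing leaves. The reacting atoms C3, N5, C6 and C8 make a ring of four at the transition state.

How did the forecaster get from there to numbers? The forecaster pictured the formyl carbon bridging C3 and N5, bound for the moment to both. It reasoned that closing a small ring out of an open conjugated chain should put the product above the reactant. It thought that the amide-type delocalisation won on nitrogen would not make up for this. The forecaster concluded that a rearrangement changing several bonds at once, in an awkward geometry and against such an energy difference, should have a high barrier. The forecaster inferred that the transition state should resemble the product and so be late. On C3-C8 it expected a long, stretched bond, and on C8-N5 it expected a contact fairly close to bonding.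

What has to be known before anything is checked? Whose numbers these are. The saddle point and the energies, at B3LYP-D3/TZVP, come from the RGD1 data set, which assigned the saddle point to this reaction with a trained classifier and reports no path followed from it at a DFT level; ours, on the data set's geometries, are the bond orders and charges, at B3LYP-D3(BJ)/def2-SVP. On the energies, barriers are counted from the reactant as the data set optimised it on its own; unless something else is named they are given in electronic energy, in the gas phase, at B3LYP-D3/TZVP.

The geometry comes before the energies. How long are the three forming and breaking bonds at the saddle point? The calculation gives lengths of 1.70 Å for C3-C6 and 1.72 Å for C8-N5 and 1.59 Å for C3-C8 at the transition state.

A length alone does not tell how much of a bond is there, and for that a convention is needed: bond orders are Wiberg bond orders in the IAO basis and charges are IAO charges, at B3LYP-D3(BJ)/def2-SVP on the data set's geometries. With it the calculation gives C3-C6 with a bond order of 0.62 at the transition state, C8-N5 with a bond order of 0.55 and C3-C8 with a bond order of 0.71. The fourth bond of the list appears as C6-N5 with a bond order of 1.15.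

How far has each bond come between the reactant and the product? On the two new bonds: C3-C6 has made 62% of its change in bond order, and C8-N5 has made 53% of its change in bond order. On the breaking bond: C3-C8 has made 30% of its change in bond order. Set against each of the new ones, C3-C6 is further along than C3-C8 at the transition state, and at the transition state, C8-N5 is further along than C3-C8. As an average, the three forming and breaking bonds have made 48% of their change in bond order on average at the transition state, and the calculation adds a synchronicity of 0.81 at the transition state.

Where does the charge sit on the shifting group and on the atom that receives it? The calculation finds a charge of 0.26 e on C8 at the transition state and a charge of -0.27 e on N5.

Now the energies. How high is the saddle point? The calculation gives a barrier of 84.3 kcal/mol in electronic energy at B3LYP-D3/TZVP in the gas phase (above the reactant as the data set optimised it on its own). How do the two sides stand to each other? The answer is a reaction energy of 16.3 kcal/mol in electronic energy at B3LYP-D3/TZVP in the gas phase (between the molecules of the two sides, each as the data set optimised it on its own). For the way back the calculation gives a reverse barrier in electronic energy at B3LYP-D3/TZVP in the gas phase (above the product as the data set optimised it on its own) that comes to 68.0 kcal/mol.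

What remains is to go through the forecast item by item. On the breaking bond: the blind forecast of 2.02 Å for C3-C8 at the transition state came out 0.43 Å too long. On the bond to nitrogen: the forecast of 1.88 Å for C8-N5 came out 0.16 Å too long. On the place of the saddle point between the two sides: the blind forecast that the transition state would be late does not hold: this is a central transition state. On the height of the saddle point: the blind forecast of 58.0 kcal/mol for the barrier in electronic energy at B3LYP-D3/TZVP in the gas phase (above the reactant as the data set optimised it on its own) came out 26.3 kcal/mol too low.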